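Consider the fragmentation `O=[C:4]1O[CH2:3][CH:1](O)[O:2]1>>O[CH:1]=[O:2].O=[C:4]1O[CH2:3]1`, in which a five-membered cyclic carbonate bearing a hydroxyl group gives formic acid and a three-membered lactone. How high is the barrier, and which of the bonds C1-C3 and C3-C4 has come further at the transition state? Unless something else is named, an energy here is an electronic energy at B3LYP-D3/TZVP in the gas phase, and a barrier is counted from the reactant as the data set optimised it on its own. The energies are the RGD1 data set's own, at B3LYP-D3/TZVP; the set assigned the saddle point to this reaction with a trained classifier and reports no path followed from it at a DFT level; bond orders and charges are ours, at B3LYP-D3(BJ)/def2-SVP on the data set's geometries.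

The solution begins with the drawn structures. In the reactant `O=[C:4]1O[CH2:3][CH:1](O)[O:2]1` the ring holds five atoms: the carbonyl carbon C4, an unlabelled ring oxygen, the methylene carbon C3, the hydroxyl-bearing carbon C1 and the ring oxygen O2, which is bonded to C4. In the products, C1 and O2 sit in `O[CH:1]=[O:2]`, while C3 and C4 sit in `O=[C:4]1O[CH2:3]1` with the unlabelled ring oxygen between them. Two ring bonds therefore have to go: C1-C3 breaks and C4-O2 breaks. One new bond is needed to make the small ring: C3-C4 forms. The remaining bond of the set, C1-O2, rises to a double bond in the acid. The four atoms C1, O2, C4 and C3 thus make up a four-membered ring of reacting atoms at the saddle point.

What does this ring look like at the saddle point? The calculation gives lengths of 1.78 Å for C3-C4 and 2.31 Å for C1-C3 and 1.71 Å for C4-O2 at the transition state.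

How far has each bond changed? For this a definition is needed: bond orders are Wiberg bond orders in the IAO basis and charges are IAO charges, at B3LYP-D3(BJ)/def2-SVP on the data set's geometries. The calculation gives C1-C3 with a bond order of 0.25 at the transition state and C3-C4 with a bond order of 0.44. For the other breaking bond and the bond that turns into the carbonyl group of the acid it gives C4-O2 with a bond order of 0.47 and C1-O2 with a bond order of 1.35. Counted as shares of each bond's own change, C1-C3 stands at 74% of its change in bond order, and C3-C4 stands at 47% of its change in bond order. On the comparison asked for: at the transition state, C3-C4 is less advanced than C1-C3. Where does the saddle point stand between the two sides? By the bond orders, on average the three forming and breaking bonds stand at 58% of their change in bond order at the transition state, and this is a central transition state.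

How high is the saddle point? The calculation gives a barrier of 91.6 kcal/mol in electronic energy at B3LYP-D3/TZVP in the gas phase (above the reactant as the data set optimised it on its own). How do the two sides compare in energy? The calculation gives a reaction energy of 39.7 kcal/mol in electronic energy at B3LYP-D3/TZVP in the gas phase (between the molecules of the two sides, each as the data set optimised it on its own). For the back reaction of formic acid with the lactone it gives a 51.9 kcal/mol reverse barrier in electronic energy at B3LYP-D3/TZVP in the gas phase (above the separate products, each as the data set optimised it on its own).

The answer: a barrier of 91.6 kcal/mol in electronic energy at B3LYP-D3/TZVP in the gas phase (above the reactant as the data set optimised it on its own); C1-C3 further along than C3-C4 at the transition state.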